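Let us put the starting structure on the board: `COc1ccc([CH2:5][C:9][Cl:2])cc1`. Reading along it, a methoxy group stands on a benzene ring, and C5 stands on the ring carbon para to that group. C5 carries two hydrogens, one of them H5, and is joined to C9. C9 has two neighbours only, C5 and the chlorine Cl2, and carries no hydrogen at all. The reacting atoms are therefore a ring-bearing carbon with its hydrogens and, right beside it, a carbon with chlorine on it.

Now the step as drawn: `COc1ccc([CH2:5][C:9][Cl:2])cc1>>COc1ccc(/[CH:5]=[CH:9]\[Cl:2])cc1`. H5 moves from C5 to C9. H5-C9 forms, H5-C5 breaks, and C5-C9 rises to a double bond. Nothing enters and nothing leaves; one molecule goes to one molecule. C5 keeps the ring and one hydrogen, C9 keeps Cl2 and gains H5, and none of the changing bonds touches the ring or the methoxy group.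

The fork lies across that new double bond. One path ends in the Z-alkene, `COc1ccc(/C=C\Cl)cc1`, with the ring and the chlorine on one side of the double bond. The other ends in the E-alkene, `COc1ccc(/C=C/Cl)cc1`, with the ring and the chlorine on opposite sides. Both paths start from one structure and move one hydrogen, and we tell them apart by the name of the alkene.

Three questions go on the board. Where does H5 stand at each transition state? How high is each barrier? What sets the two transition states apart?

One convention for the bonds: bond orders are Wiberg bond orders in the IAO basis, at B3LYP-D3(BJ)/def2-SVP. We start on the Z-alkene path, with the hydrogen on its way between the two carbons, where H5-C5 at the Z-alkene transition state, 1.25 Å, is shorter than H5-C9, 1.42 Å. Now we turn to the other path and the same pair of bonds: H5-C9 at the E-alkene transition state, 1.36 Å, is longer than H5-C5, 1.28 Å.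

Next come the heights, and both paths leave from the one reactant. The level is ωB97M-V/def2-TZVP//B3LYP-D3(BJ)/def2-SVP in the gas phase and the energies are given in electronic energy, unless something else is named; a barrier is counted from the reactant at its lowest located minimum. For our two paths, going from the Z-alkene path to the E-alkene path lowers the barrier in electronic energy above the reactant at its lowest located minimum at ωB97M-V/def2-TZVP//B3LYP-D3(BJ)/def2-SVP in the gas phase by 2.4 kcal/mol, from 9.3 kcal/mol to 6.9 kcal/mol. On the fork itself, the E-alkene path is favoured over the Z-alkene path, of the paths computed.

What sets the two transition states apart? We take the forming bond H5-C9 and lay the two structures next to each other. H5-C9 at the E-alkene transition state, 1.36 Å, is shorter than that bond at the Z-alkene transition state, 1.42 Å. And the bond being lost, with the progress of the whole shift? Here the two paths are about the same in the H5-C5 distance, the mean share of their change in bond order that the two forming and breaking bonds have made and the synchronicity, all at the transition state.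

We still have the two products to look at, the Z-alkene and the E-alkene, each measured against the starting structure. In the calculation, the reaction energy in electronic energy between the separate, relaxed molecules of the two sides at ωB97M-V/def2-TZVP//B3LYP-D3(BJ)/def2-SVP in the gas phase on the Z-alkene path, -59.6 kcal/mol, and that on the E-alkene path, -60.3 kcal/mol, are about the same.

One last line for the board takes the barriers again, at the level of the geometries. The barrier in electronic energy above the reactant at its lowest located minimum at B3LYP-D3(BJ)/def2-SVP in the gas phase on the Z-alkene path, 8.2 kcal/mol, and that on the E-alkene path, 7.3 kcal/mol, are about the same.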